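The reactant `COC(=O)O[C@@H:4]1[CH2:5][N:3](C)[C:9]1=O` is a four-membered lactam. C4 bears the oxygen of a methyl carbonate group and is bonded to both the methylene carbon C5 and the carbonyl carbon C9. N3 carries a methyl group and sits between C5 and C9. In the step `COC(=O)O[C@@H:4]1[CH2:5][N:3](C)[C:9]1=O>>COC(=O)O[CH:4]=[CH2:5].C[N:3]=[C:9]=O` the ring comes apart into `[CH2:5]=[CH:4]OC(=O)OC` and `C[N:3]=[C:9]=O`. Two ring bonds go: C4-C9 breaks, and C5-N3 breaks. Of the two ring bonds that remain, C4-C5 rises to a double bond in the vinyl carbonate, and N3-C9 rises to a double bond in the isocyanate.

What would one expect from these structures alone? The forecaster reasoned that the lone pairs of the carbonate oxygen could support positive character at C4 as C4-C9 stretches. It reasoned, mistakenly, that negative character at C9 could spread over both the carbonyl oxygen and the nitrogen; a lone pair left on C9 would lie in a σ orbital, outside the amide π system. The forecaster thought that a stretch of C5-N3 would place charge on a methylene carbon that has no such support. It therefore expected C4-C9 to change before C5-N3. The forecaster pictured a single saddle point with a second phase beyond it, so the profile should run in two stages. The forecaster argued that the carbonate oxygen should ease the fragmentation, and it expected a cost still above that of ordinary pericyclic reactions. With one bond gone, the other intact and the new double bonds partly made, the saddle point should lie midway, and the forecaster judged it central.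

Two conventions come ahead of the numbers. Throughout, by bond order is meant the Wiberg bond order in the IAO basis. For the energies, the level is B3LYP-D3(BJ)/def2-SVP in the gas phase and the energies are given in electronic energy, unless something else is named; a barrier is counted from the minimum at the reactant end of the path.

The place to look near the reactant end of the path is the pair of ring bonds that must open. In the calculation, 3% into the stretch of the path in which the bonds change, the electronic energy at B3LYP-D3(BJ)/def2-SVP in the gas phase stands at 28.9 kcal/mol above the minimum at the reactant end of the path; C4-C9 is 1.52 Å long (bond order 0.90), C5-N3 is 1.74 Å long (0.86).

How far along does each of the two bonds reach its midpoint? For the carbon-nitrogen bond, C5-N3 is half changed at 46% of the stretch of the path in which the bonds change. For the carbon-carbon bond, C4-C9 is half changed at 64% of that stretch. Concerning the sequence, the blind forecast that C4-C9 would change before C5-N3 along the path does not hold: along the path C4-C9 lags behind C5-N3.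

Where does the top of the path lie? According to the computed path, the transition state lies at 60% of the stretch of the path in which the bonds change, and there C5-N3 is further along than C4-C9 at the transition state. The blind forecast that the transition state would be central holds: judged by how far the bond changes have come, the transition state is central. As to the form of the profile, the forecast that the path would run in two stages does not hold: the path runs in one stage.

How high is the top? The path itself has a barrier of 59.9 kcal/mol in electronic energy above the minimum at the reactant end of the path at B3LYP-D3(BJ)/def2-SVP in the gas phase. A single-point energy on the same geometries yields a barrier of 62.5 kcal/mol in electronic energy above the minimum at the reactant end of the path at ωB97M-V/def2-TZVP//B3LYP-D3(BJ)/def2-SVP in the gas phase. On the height, the blind forecast of 43.0 kcal/mol for the barrier in electronic energy above the minimum at the reactant end of the path at B3LYP-D3(BJ)/def2-SVP in the gas phase came out 16.9 kcal/mol too low.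

What remains to inspect is the product end, where the two fragments are about to separate and the same two distances tell what is left of the ring. At that end, 98% into the stretch of the path in which the bonds change, the electronic energy at B3LYP-D3(BJ)/def2-SVP in the gas phase stands at 40.9 kcal/mol above the minimum at the reactant end of the path; C4-C9 is 2.29 Å long (bond order 0.08), C5-N3 is 2.53 Å long (0.01).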